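`c1ccc([C:9]#[N+:3][N-:1][C:8](C2CC2)=[CH2:2])cc1>>c1ccc([C:9]2=[N:3][N:1]=[C:8](C3CC3)[CH2:2]2)cc1`

`c1ccc([C:9]#[N+:3][N-:1][C:8](c2cccnc2)=[CH2:2])cc1>>c1ccc([C:9]2=[N:3][N:1]=[C:8](c3cccnc3)[CH2:2]2)cc1`

The pair shown is made of two reactions of a single class: from left to right as drawn, a 1,5-electrocyclisation of an N-vinyl nitrile imine each time.

The cyclopropyl member and the 3-pyridyl member share one open chain on the left-hand side: a phenyl group on C9, then C9, N3, N1 and C8 in a row, and a methylene end, C2, on C8. In this chain C9-N3 is drawn as a triple bond and C8-C2 as a double bond, with a positive formal charge on N3 and a negative one on N1. The right-hand side of each reaction is a five-membered ring of three carbons and two adjacent nitrogens, with no formal charges.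

In both members the right-hand side holds one bond that the left-hand side does not have: C9-C2, a new bond between the two ends of the chain. No connection between two atoms is gone. N1-C8 rises to a double bond, C8-C2 drops to a single bond, and C9-N3 is drawn as a double bond on the right-hand side.

The one group that is changed stands on C8: a cyclopropyl ring in the cyclopropyl member, a 3-pyridyl ring in the 3-pyridyl member, each bound through a ring carbon. On both sides of each reaction this group sits directly on C8, an atom whose bonds change.

A reaction energy is, for both members, the difference between the reactant and the product, each at its lowest located minimum, left-hand side subtracted from right-hand side; two reaction energies within 1.0 kcal/mol of each other are too close to call; otherwise the more negative one is named as the lower; only the medium changes; the reaction energies stay electronic and at B3LYP-D3(BJ)/def2-SVP; the same structures, those optimised in the gas phase, are used in both media.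

The reaction energies in the gas phase are -40.4 kcal/mol (the cyclopropyl member) and -41.9 kcal/mol (the 3-pyridyl member): a difference of 1.5 kcal/mol, and the 3-pyridyl member lies lower.

In a conductor-like polarizable continuum model of acetonitrile the cyclopropyl member shows a reaction energy of -44.4 kcal/mol, the 3-pyridyl member one of -45.1 kcal/mol: a difference of 0.7 kcal/mol, too close to call.

The difference, the 3-pyridyl member's reaction energy less the cyclopropyl member's, is itself a reaction energy: that of a formal exchange, the 3-pyridyl member's reaction run forwards and the cyclopropyl member's run backwards.

As the medium changes, the cyclopropyl member's reaction energy shifts by -4.0 kcal/mol, the 3-pyridyl member's by -3.2 kcal/mol: the difference goes from -1.5 kcal/mol to -0.7 kcal/mol, a change of 0.8 kcal/mol.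

From 59 reactions of this class 86 pairs were formed and counted: the median sizes are 3.5 kcal/mol for the shift of a reaction energy and 0.5 kcal/mol for the change of a difference; in eight pairs out of ten the change stays at 1.0 kcal/mol or less; a lower member can be named in the gas phase in 54 pairs: in the conductor-like model of acetonitrile the same member is lower in 44, the other in none, and the call is too close in 10; that count includes this pair.

For one more pair from the class, estimate the difference in the conductor-like model of acetonitrile by the one in the gas phase; eight times out of ten the two lie within 1.0 kcal/mol; in 44 of the 54 ranked pairs the lower member stays the same; one reaction energy alone shifts by 3.5 kcal/mol in the median, at least double the 0.5 kcal/mol of a difference; the accuracy of the continuum model is not what these counts test.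

For this pair the rule is off by 0.8 kcal/mol, a miss within the 1.0 kcal/mol that covers eight pairs in ten; the ranking that can be given in the gas phase, with the 3-pyridyl member lower, is too close to call in the conductor-like model of acetonitrile.

How often such an estimate holds was counted on some computed cases of the class; for further cases it may hold less often.

On the same geometries the more reliable ωB97M-V/def2-TZVP gives gas-phase reaction energies of -51.6 kcal/mol for the cyclopropyl member and -52.4 kcal/mol for the 3-pyridyl member.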